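`C[Si:7](C)(C)[C@@H:6]1[CH:9]=[CH:4][CH:5]=[C:2]1c1ccco1>>C[Si:7](C)(C)[C:2]1(c2ccco2)[CH:6]=[CH:9][CH:4]=[CH:5]1`

`C[Si:7](C)(C)[C@@H:6]1[CH:9]=[CH:4][CH:5]=[C:2]1OC(F)(F)F>>C[Si:7](C)(C)[C:2]1(OC(F)(F)F)[CH:6]=[CH:9][CH:4]=[CH:5]1`

The pair shown is made of two reactions of a single class: from left to right as drawn, a [1,5]-sigmatropic shift of a silyl group around a cyclopentadiene ring each time.

One group separates the two structures: C2 carries a 2-furyl ring in the 2-furyl member and a trifluoromethoxy group, bound through its oxygen atom, in the trifluoromethoxy member. The left-hand side of each reaction is a five-membered carbon ring running C6, C9, C4, C5, C2. There, C6 is the saturated ring carbon, with one hydrogen and the trimethylsilyl group attached through Si7, while the ring double bonds are C9-C4 and C5-C2. The right-hand side has the same ring atoms, with C2 as the saturated ring carbon, bearing Si7 and the varied group, and C6 as a doubly bonded carbon with its hydrogen. For both members, the Si7-C2 bond forms and the Si7-C6 bond breaks. C6-C9 rises to a double bond, C5-C4 rises to a double bond, C2-C5 drops to a single bond and C4-C9 drops to a single bond. The varied group stands on C2, an atom whose bonds change. On the left-hand side it is next to C6, the carbon holding Si7; on the right-hand side it shares C2 with Si7.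

Reaction energies are ranked with their signs, the more negative being the lower, and not ranked at 1.0 kcal/mol or less apart; for both members the reaction energy is taken between the reactant and the product, each at its lowest located minimum, right-hand side less left-hand side; reactants and products keep the structures optimised at B3LYP-D3(BJ)/def2-SVP, where their harmonic frequencies are computed as well; the level B3LYP-D3(BJ)/def2-SVP and the gas phase are common to the four reaction energies; the conditions behind a free energy are an ideal gas at 1 atm for each molecule, and 298.15 K.

In electronic energy the reaction energy of the 2-furyl member is 7.5 kcal/mol and that of the trifluoromethoxy member 7.2 kcal/mol: a difference of 0.3 kcal/mol, too close to call.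

The 2-furyl member has a reaction energy of 7.8 kcal/mol in free energy, the trifluoromethoxy member one of 6.3 kcal/mol, so that the trifluoromethoxy member lies 1.5 kcal/mol lower.

Run the trifluoromethoxy member's reaction forwards and the 2-furyl member's backwards, on paper: the energy of that exchange is the trifluoromethoxy member's reaction energy less the 2-furyl member's.

Between electronic energy and free energy the shifts in reaction energy are +0.3 kcal/mol for the 2-furyl member, -0.9 kcal/mol for the trifluoromethoxy member; with its sign, the difference is -0.3 kcal/mol before and -1.5 kcal/mol after the change, 1.2 kcal/mol apart.

The count for this class covers 127 pairs built from 106 reactions: 0.4 kcal/mol is the median size of a difference's change, 0.3 kcal/mol that of a reaction energy's shift; in eight pairs out of ten the change is 0.7 kcal/mol or less; 108 pairs can be ranked in electronic energy, and in free energy the ranking is unchanged in 98, reversed in none and lost, as too close, in 10; this pair was itself counted.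

On a further pair from this class, no correction is applied: the difference in electronic energy is taken over in free energy, and eight times out of ten that misses by 0.7 kcal/mol or less; in 98 of the 108 ranked pairs the lower member stays the same; single reaction energies are shifted no more than differences in this class: 0.3 kcal/mol against 0.4 kcal/mol in the median; the accuracy of the harmonic treatment is not what these counts test.

This pair's own difference changes by 1.2 kcal/mol between the two settings, outside the rule's 0.7 kcal/mol; the call is too close in electronic energy; in free energy the lower reaction energy belongs to the trifluoromethoxy member.

How often such an estimate holds was counted on some computed cases of the class; for further cases it may hold less often.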